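`CC(C)[N:2]=[N+:1]=[N-:4].C[C:8](C)=[CH:6]OC(F)(F)F`

Five atoms make up the ring in which the bonds change: N2, N1 and N4 of the azide, and C8 and C6 of the alkene. Written out with those labels, the step is `CC(C)[N:2]=[N+:1]=[N-:4].C[C:8](C)=[CH:6]OC(F)(F)F>>CC(C)[N:2]1[N:1]=[N:4][C:8](C)(C)[C@@H:6]1OC(F)(F)F`. The step drawn here, read from left to right, is a 1,3-dipolar cycloaddition of an azide to an alkene.

Start with the left side of the drawing. The azide `CC(C)[N:2]=[N+:1]=[N-:4]` has an isopropyl group on N2. N2 is double-bonded to N1, and N1 is double-bonded to N4, the end of the chain. N1 carries the formal plus charge and N4 the formal minus charge. The alkene `C[C:8](C)=[CH:6]OC(F)(F)F` has two methyl groups on C8, and C6 carries one hydrogen and the trifluoromethoxy group, joined through its oxygen. C6 and C8 are held by the double bond.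

Now the right side. The product `CC(C)[N:2]1[N:1]=[N:4][C:8](C)(C)[C@@H:6]1OC(F)(F)F` holds a ring of five atoms and no formal charges. N2-C6 is a new bond and N4-C8 is a new bond, so two bonds form and each end of the azide sits on one alkene carbon. N2-N1 drops to a single bond, and C6-C8 drops to a single bond. N2 keeps its isopropyl group, C8 keeps both methyl groups, and C6 keeps the trifluoromethoxy group. N2-C6 and N4-C8 are the bonds to watch along the path.

The bond orders are of Wiberg's kind, in the IAO basis and the charges are IAO charges. The level is B3LYP-D3(BJ)/def2-SVP in the gas phase, the energies are given in electronic energy and a barrier is counted from the complex of the two partners, unless something else is named. For the pairs N2 and C6, and N4 and C8, once 2% of the stretch of the path in which the bonds change lies behind, the electronic energy at B3LYP-D3(BJ)/def2-SVP in the gas phase has come to 12.3 kcal/mol above the complex of the two partners; N2-C6 measures 2.47 Å (bond order 0.06), N4-C8 measures 2.56 Å (0.05).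

Where does the transition state lie? Along the computed path, the transition state is reached at 39% of the stretch of the path in which the bonds change. How high is the climb to that point? The climb comes out as a barrier of 22.2 kcal/mol at B3LYP-D3(BJ)/def2-SVP in the gas phase, in electronic energy, above the complex of the two partners, with a barrier of 26.5 kcal/mol at ωB97M-V/def2-TZVP//B3LYP-D3(BJ)/def2-SVP in the gas phase, in electronic energy, above the complex of the two partners beside it. How far have the two new bonds come at the transition state? At the transition state the two forming bonds stand, on average, at 34% of their change in bond order; under 40% counts as early and over 60% as late, so it is early; the per cent of the stretch measures something else, the place on the way. In the calculation, the path has a single stage.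

Look again at N2-C6 and N4-C8: once 50% of the stretch of the path in which the bonds change lies behind, the electronic energy at B3LYP-D3(BJ)/def2-SVP in the gas phase has come to 21.0 kcal/mol above the complex of the two partners; N2-C6 measures 2.06 Å (bond order 0.45), N4-C8 measures 2.01 Å (0.50). At 50% of that stretch the path is not yet at its end: the energy there lies 45.8 kcal/mol above the minimum at the product end of the path. The calculation gives a reaction energy of -24.8 kcal/mol at B3LYP-D3(BJ)/def2-SVP in the gas phase, in electronic energy, between the minima at the two ends of the path.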